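The question is which bonds change in the step `C[C@H:1]1[O:9][CH:3]=[C:5]1c1ccncc1>>C/[CH:1]=[C:5](/c1ccncc1)[CH:3]=[O:9]` and how high its barrier stands.

C1 carries a methyl group and one hydrogen and is a stereocentre as drawn. C5 carries the pyridine ring, joined through the ring carbon opposite the nitrogen. C3 carries one hydrogen. O9 has no substituent and is bonded to C1 and to C3. The small ring of the reactant has four members, one oxygen and three carbons, and it holds one double bond. That double bond joins C3 to C5, so C3 bears the oxygen and is double-bonded to the carbon with the pyridine ring. C1 is the one saturated carbon of the ring, linked to O9 on one side and to C5 on the other.

The product has lost the small ring: it is an open chain with an aldehyde group at one end, a methyl group at the other, and the pyridine ring on the carbon next to the aldehyde group. Reading the two drawings atom by atom gives the changes. O9-C1 breaks, and this opens the ring. O9-C3 rises to a double bond, and C3 becomes the aldehyde carbon. C5-C1 rises to a double bond, so C1 turns from a saturated carbon into an alkene carbon that bears the methyl group. C3-C5 drops to a single bond. The two electrons of the broken bond and the two of the ring double bond are the four electrons that end up in the two double bonds of the product. The three other ring bonds stay in place, with new orders, and the methyl group and the pyridine ring stay on their carbons. The stereocentre at C1 is gone in the product, and the drawing fixes the new carbon-carbon double bond instead, with the methyl group and the aldehyde group on the same side.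

Energies are electronic, at B3LYP-D3(BJ)/def2-SVP; the barrier is counted from the minimum at the reactant end of the path; each number in a solvent rests on single points at the gas-phase geometries and is set against the gas phase; 0.5 kcal/mol or less counts as about the same. For this ring opening, the calculation finds a barrier of 27.8 kcal/mol in the gas phase. Acetonitrile lowers the barrier by 2.0 kcal/mol in the conductor-like model and lowers it by 2.0 kcal/mol in SMD. Toluene lowers the barrier by 1.0 kcal/mol in the conductor-like model and lowers it by 1.0 kcal/mol in SMD. Of the two solvents in the conductor-like model, acetonitrile gives the lower barrier, by 1.0 kcal/mol. The charges are IAO charges. The labelled atoms are the four ring atoms C1, C3, C5 and O9 as drawn, and at them O9-C1 breaks, O9-C3 and C5-C1 rise to double bonds and C3-C5 drops to a single bond. At the transition state the labelled atoms bear 0.19 e more charge, signs aside, than at the reactant end of the path. Of every 100 steps computed alike whose labelled atoms bear over 0.10 e more charge, signs aside, at the transition state, acetonitrile in the conductor-like model lowers the barrier in 64, leaves it about the same in 21 and raises it in 15: this step is one of the 64 with the lower barrier; in SMD acetonitrile lowers this step's barrier.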